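Which groups sit at the reacting atoms of `COC[C:7]([C-:2](C(F)(F)F)[N+:9](C)=[CH2:6])=[O:5]>>COC[C:7]1=[C:2](C(F)(F)F)[N:9](C)[CH2:6][O:5]1`? C2 carries the formal negative charge and bears a trifluoromethyl group; it is bonded to N9 and to the carbonyl carbon C7. N9 carries the formal positive charge and bears a methyl group. C6 is a methylene end, double-bonded to N9. C7 bears a methoxymethyl group and the carbonyl oxygen O5.

As drawn, from left to right, this step is a ring closure of an acyl azomethine ylide to a 4-oxazoline.

Which bonds change? O5 and C6 stand at the two ends of the chain O5, C7, C2, N9, C6, and the new bond C6-O5 forms between them. C7-O5 drops to a single bond, N9-C6 drops to a single bond, and C2-C7 rises to a double bond.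

What is new in the product? `COC[C:7]1=[C:2](C(F)(F)F)[N:9](C)[CH2:6][O:5]1` holds a five-membered ring with one oxygen and one nitrogen in it, and the formal charges on C2 and N9 are gone. C6 now stands in the ring as a methylene group between N9 and O5.

Counted from the reactant at its lowest located minimum: electronic energies, gas phase, geometries from B3LYP-D3(BJ)/def2-SVP throughout. From B3LYP/def2-SVP to B3LYP-D3(BJ)/def2-SVP this step's barrier goes from 5.0 kcal/mol to 4.8 kcal/mol: by -0.2 kcal/mol. The median move among 55 steps of its class computed alike is -0.1 kcal/mol; eight of ten are found in the span from -0.8 kcal/mol to +0.4 kcal/mol: this step lies inside that span. A small median move, -0.1 kcal/mol: the allowance is what to mind; the class's median added to the barrier at B3LYP/def2-SVP estimates the barrier at B3LYP-D3(BJ)/def2-SVP for a next step computed alike, 0.7 kcal/mol being the allowance: eight of ten or more of the steps counted came within the allowance. With no median added, this step's two barriers, 5.0 kcal/mol and 4.8 kcal/mol, are 0.2 kcal/mol apart; counting the median in, the sum is 4.9 kcal/mol, the distance 0.1 kcal/mol: within the allowance. This step is itself among the 55 steps counted.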